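How high is the barrier when this ring falls apart, and what does the top of the climb look like?

Let us begin with what the forecaster could see, and what it could not. It had the structures, the bonds that change, the level and the medium; it had no number from the calculation. You and I can stand in the same place, so here is the step as drawn: `CCCc1cccc(-[n:3]2[n:8][n:9][c:7](C)[n:2]2)c1>>CCCc1cccc([N-:3][N+:2]#[C:7]C)c1.[N:8]#[N:9]`. The step drawn here, read from left to right, is a loss of dinitrogen from a 2,5-disubstituted tetrazole to a nitrile imine.

Read the ring atom by atom. It has five members: N3, N8, N9, C7 and N2. N3 carries the benzene ring with its propyl chain, and C7 carries the methyl group. Two bonds break: C7-N9 and N3-N8. N8 and N9 leave as dinitrogen. N3, N2 and C7 remain as a chain of three atoms, drawn with a negative charge on N3 and a positive charge on N2.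

From there the forecaster began to reason. It reasoned that the triple bond of the leaving dinitrogen would pay part of the cost. It reasoned that the nitrile imine would still be a high-energy product, so the step should end above the ring. The forecaster thought that the aryl group on N3 would help by spreading the developing negative charge into its ring. The methyl group on C7 should give mild help, and the propyl chain should stay a spectator. The forecaster guessed one figure for the barrier from all this.

The forecaster argued that products lying above the ring should draw the transition state toward them, so the transition state should be late. Both breaking bonds should then be clearly stretched. The forecaster reasoned that a carbon-nitrogen bond to a departing nitrogen would lengthen more readily than the nitrogen-nitrogen bond next to the aryl group. The forecaster judged that conjugation at N3 should keep N3-N8 the shorter of the two. The forecaster guessed a length for each bond along these lines.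

Now take the calculation piece by piece, with the geometry at the start, the bonding next and the energy at the end. The saddle point carries a single imaginary frequency of 439i cm-1. The path has a single stage. Of the stretching of the two breaking bonds in the imaginary mode, C7-N9 makes up 87%, and of the stretching of the two breaking bonds in the imaginary mode, N3-N8 makes up 13%.

Now follow each breaking bond in turn. The ring starts with a C7-N9 distance of 1.36 Å at the reactant end of the path, and the climb brings it to a C7-N9 distance of 1.78 Å at the transition state. The forecast of 2.10 Å for C7-N9 came out 0.32 Å too long. The other breaking bond runs from an N3-N8 distance of 1.33 Å at the reactant end of the path to an N3-N8 distance of 2.19 Å at the transition state. The forecast of 1.95 Å for N3-N8 came out 0.24 Å too short.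

Distances tell only part of the story. The next measure is the bond order, and by bond order is meant the Wiberg bond order in the IAO basis, by charge the IAO charge, at B3LYP-D3(BJ)/def2-SVP. The saddle point shows a bond order of 0.53 for C7-N9 at the transition state and a bond order of 0.31 for N3-N8. Beside them stand a bond order of 1.91 for C7-N2 and a bond order of 2.51 for N8-N9. Set these against the two ends of the path. C7-N9 has covered 60% of the way to its product bond order, and N3-N8 has covered 76% of the way to its product bond order. As for the sequence, along the path N3-N8 changes before C7-N9. The two breaking bonds have made 68% of their change in bond order on average at the transition state. On the place of the saddle point along the path, the blind forecast that the transition state would be late holds: the transition state is late.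

The charges deserve a glance as well, each atom beside its own starting value. The calculation has N3 with a charge of 0.15 e at the reactant end of the path and N3 with a charge of -0.18 e at the transition state. In the departing pair it has N9 with a charge of -0.21 e at the reactant end of the path and N9 with a charge of -0.06 e at the transition state.

That leaves the energy, the part of your question we have kept for the end. What follows is electronic energy at ωB97M-V/def2-TZVP on geometries from B3LYP-D3(BJ)/def2-SVP in the gas phase wherever nothing else is named, with each barrier counted from the minimum at the reactant end of the path. For the whole step the calculation has a reaction energy in electronic energy between the minima at the two ends of the path at ωB97M-V/def2-TZVP//B3LYP-D3(BJ)/def2-SVP in the gas phase that comes to 20.7 kcal/mol. For the climb itself, keeping the structures of the saddle point and of the minima on both sides as B3LYP-D3(BJ)/def2-SVP gave them, the barrier in electronic energy above the minimum at the reactant end of the path in the gas phase is 39.5 kcal/mol at B3LYP-D3(BJ)/def2-SVP, 48.2 kcal/mol at M06-2X/6-31G(d), 46.8 kcal/mol at ωB97X-D/6-311+G(d,p), 50.3 kcal/mol at ωB97X-D/def2-SVP and 47.2 kcal/mol at ωB97M-V/def2-TZVP. The blind forecast of 40.0 kcal/mol for the barrier in electronic energy above the minimum at the reactant end of the path at ωB97M-V/def2-TZVP//B3LYP-D3(BJ)/def2-SVP in the gas phase came out 7.2 kcal/mol too low.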